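In `O=C1CCC[CH:2]=[C:10]1Cl`, the alkene carbon C10 carries a chlorine and is bonded to the ketone carbon, while the alkene carbon C2 carries one hydrogen and a ring methylene. Drawn in full, the step is `O=C1CCC[CH:2]=[C:10]1Cl.C[C:3](=[O:5])[O:9][OH:8]>>O=C1CCC[C@H:2]2[C@:10]1(Cl)[O:8]2.C[C:3]([OH:5])=[O:9]`. As drawn, from left to right, this step is an epoxidation of an alkene by a peracid (the Prilezhaev reaction). The ring of the starting ketone has six members, counting the carbonyl carbon. The other molecule on the left is peracetic acid, `C[C:3](=[O:5])[O:9][OH:8]`: a methyl group sits on C3, C3 is doubly bonded to O5 and singly bonded to O9, O9 is bonded to O8, and O8 carries H8. On the right stands `O=C1CCC[C@H:2]2[C@:10]1(Cl)[O:8]2`, a chlorinated epoxy ketone. Its new ring holds C2, C10 and O8, and C10 bears both the chlorine and O8. C2 and C10 are drawn with fixed configurations in this epoxide. Beside it stands acetic acid, `C[C:3]([OH:5])=[O:9]`, with the former H8 on O5 and with O9 doubly bonded to C3. New on the product side are C2-O8, C10-O8 and H8-O5. Gone are O8-H8 and O8-O9. C2-C10 drops to a single bond, C3-O5 drops to a single bond, and O9-C3 rises to a double bond. By reaction energy is meant the difference between the separate, relaxed molecules of the two sides; the energies are electronic, in the gas phase; the geometries come from B3LYP-D3(BJ)/def2-SVP and stay the same at both levels. At B3LYP-D3(BJ)/def2-SVP this step's reaction energy is -45.3 kcal/mol; at B3LYP-D3(BJ)/def2-TZVP it is -42.0 kcal/mol; the shift is +3.3 kcal/mol. In this class, with 503 steps counted, the median shift is +2.8 kcal/mol and eight of ten fall between +2.3 kcal/mol and +3.4 kcal/mol; among those counted, this step lies inside that span. On a further step of the class, add 2.8 kcal/mol to its reaction energy at B3LYP-D3(BJ)/def2-SVP to estimate the one at B3LYP-D3(BJ)/def2-TZVP, allowing 0.6 kcal/mol (how far that span reaches from its median); it is the shift's spread that the margin measures: how near either level comes to the true value is another matter. For this step the rule yields -45.3 kcal/mol plus 2.8 kcal/mol, that is -42.5 kcal/mol, against -42.0 kcal/mol at B3LYP-D3(BJ)/def2-TZVP, 0.5 kcal/mol away, inside the margin.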